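On the board we have the whole step: `c1[nH]c2c(n1)[n:3]cnc2-n1nc(C)c2c1NC(=O)C[C@@H]2OC1CCCC1.[CH3:1][Br:7]>>Cc1nn(-c2nc[n+:3](c3c2[nH]cn3)[CH3:1])c2c1[C@@H](OC1CCCC1)CC(=O)N2.[Br-:7]`. The substrate carries a fused pair of rings, one six-membered and one five-membered. N3 belongs to this ring pair and is bonded to two ring carbons, one bearing a hydrogen and one at the ring fusion; N3 itself bears neither hydrogen nor substituent. C1 carries three hydrogens and Br7. In the product, N3 bears the methyl group and a positive formal charge, and bromide stands apart. So N3-C1 forms and C1-Br7 breaks. As drawn, the step is a substitution of halide by a pyridine-type nitrogen.

How high is the barrier of this step? And when we quote it, which kind of energy do we mean, and from which zero do we count? Our opening number needs a convention: the measure is gas-phase electronic energy, from the separate molecules, unless said otherwise. Behind both geometries and energies stands a neural network potential, OrbMol v2. For our step the saddle point stands at a barrier of 29.8 kcal/mol above the separated molecules, in electronic energy. A single initial conformer stands behind the barrier.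

Now we change the kind of energy, going from the bare electronic energy to free energy, where the low modes need a treatment. The treatment after Grimme gives each vibration an entropy between that of a harmonic oscillator and that of a free rotor, the softer the vibration the closer to the rotor, while zero-point energy and enthalpy stay harmonic. With that treatment the saddle point stands at a barrier of 41.7 kcal/mol above the separate molecules, in free energy (low modes treated after Grimme, at 298 K and 1 atm). Free energy instead of electronic energy raises the barrier from the separated molecules by 11.9 kcal/mol.

From where do we count: from the two molecules apart, or from the pair that they form? Back in electronic energy, the saddle point also carries a barrier of 33.5 kcal/mol above the two partners' complex, in electronic energy. The electronic barrier is 3.7 kcal/mol higher from the two partners' complex than from the isolated molecules. The free-energy counterpart comes to a barrier of 35.0 kcal/mol above the complex of the two partners, in free energy. The potential mimics ωB97M-V with def2-TZVPD.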